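Start from the chloro reaction as drawn, `Cl[C@H:6]1[CH2:2][C@H:4]2[CH:8]=[CH:1][C@@H:5]1[CH:7]=[CH:10]2>>Cl[CH:6]=[CH2:2].[cH:4]1[cH:8][cH:1][cH:5][cH:7][cH:10]1`. The chlorine sits on C6, and C6 is bonded to C5 and C2, while C2 bears hydrogens alone. The other member, `N#CC[C@@H:6]1[CH2:2][C@H:4]2[CH:8]=[CH:1][C@@H:5]1[CH:7]=[CH:10]2`, carries a cyanomethyl group at that same C6, with the cyano group one carbon removed from the ring. Nothing else differs between the two. Which bonds have to go? C4-C2 and C5-C6 break, C6 and C2 leave as an alkene, and the six remaining carbons become benzene. The varied group stands on an atom that gives up a bond, in the bridge that departs.

What could a group on C6 do to this step? The forecaster reasoned that the driving force would be identical in both members and that any difference would come from C6. The forecaster argued that chlorine could donate lone-pair density into the forming double bond and into an electron-poor site at C6. It thought that a cyanomethyl group would give C6 only weak help and that its nitrile would pull slightly against electron deficiency there. The forecaster expected the chloro member to have the lower barrier. It judged that the effect would stay modest since the group would act on only one of the reacting carbons.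

The setting, unless another is named: electronic energy, ωB97M-V/def2-TZVP//B3LYP-D3(BJ)/def2-SVP, the gas phase, with a barrier measured from the reactant at its lowest located minimum. The blind forecast that the chloro member would have the lower barrier does not hold: the barrier in electronic energy above the reactant at its lowest located minimum at ωB97M-V/def2-TZVP//B3LYP-D3(BJ)/def2-SVP in the gas phase for the cyanomethyl member, 35.6 kcal/mol, is lower than that for the chloro member, 37.6 kcal/mol. How wide is the separation between the two members? The barrier in electronic energy above the reactant at its lowest located minimum at ωB97M-V/def2-TZVP//B3LYP-D3(BJ)/def2-SVP in the gas phase of the chloro member lies 2.0 kcal/mol above that of the cyanomethyl member. For the size of that separation, the blind forecast of 1.5 kcal/mol for the gap by which the chloro member would lie below the other, both barriers taken in electronic energy above the reactant at its lowest located minimum at ωB97M-V/def2-TZVP//B3LYP-D3(BJ)/def2-SVP in the gas phase, came out 3.5 kcal/mol too large.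

The bonds themselves have to be read at each transition state. By bond order is meant the Wiberg bond order in the IAO basis, at B3LYP-D3(BJ)/def2-SVP. The group stands on C6. The bond to ask about is C5-C6, beside its partner C4-C2. What lengths do the two have in each member? C5-C6 at the transition state of the cyanomethyl member, 2.14 Å, is longer than C4-C2, 2.06 Å. In the chloro member, C4-C2 at the transition state of the chloro member, 2.07 Å, is shorter than C5-C6, 2.13 Å. Do these distances separate the members at all? The two members are about the same in the C4-C2 distance, the C5-C6 distance, the mean share of their change in bond order that the two breaking bonds have made and the synchronicity, all at the transition state. How do the two bonds stand by progress in the cyanomethyl member? At the transition state of the cyanomethyl member, C5-C6 and C4-C2 are about equally far along. Where on the path does the saddle point sit? The transition state is central in both members.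

One question remains at the far end of the step: what energy separates the two sides of each reaction? The reaction energy in electronic energy between the separate, relaxed molecules of the two sides at ωB97M-V/def2-TZVP//B3LYP-D3(BJ)/def2-SVP in the gas phase for the cyanomethyl member, 0.6 kcal/mol, and that for the chloro member, 0.9 kcal/mol, are about the same. A last check looks at the same two barriers at the level used for the geometries. The barrier in electronic energy above the reactant at its lowest located minimum at B3LYP-D3(BJ)/def2-SVP in the gas phase for the cyanomethyl member, 28.6 kcal/mol, is lower than that for the chloro member, 30.7 kcal/mol.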